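What can be said about this barrier before anything is computed for this molecule? A sceptic begins with what the drawings hold and asks for numbers only afterwards.

The reactant is `C/[C:9](=[N:4]/[CH3:2])[CH2:5]C`, a single molecule. The products are `C[CH3:5]` and `C[C-:9]=[N+:4]=[CH2:2]`. Reading one side against the other gives the list of changes. C5 is bonded to C9 in the reactant and sits in a separate molecule afterwards, so C5-C9 breaks. H2 starts on C2, the carbon attached to N4, and ends on C5, so C2-H2 breaks and C5-H2 forms. In the second product C9 is drawn with a negative formal charge and N4 with a positive one. That is what the structures tell; they hold no energy and no distance.

What else is there to lean on? Other reactions with the same bond changes, if one knows exactly what makes them one group and how many of them were counted.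

The members of the class share this much: C5-H2 forms, C5-C9 and C2-H2 break, and C2-N4 changes its bond order, from one reactant molecule, in the RGD1 data set, computed anew at B3LYP-D3(BJ)/def2-SVP. Nothing else is shared by rule. The numbers of the class are counted over 43 of the reactions of this class from the RGD1 data set that we have computed anew, each with a path of our own that joins its two ends.

Geometry comes before energy. Where does the moving hydrogen stand at those saddle points? Among the counted reactions one finds a median C5-H2 length of 1.47 Å at the transition states of the class and a 90th-percentile C5-H2 length of 1.53 Å. For the bond that H2 leaves, the counts are a median C2-H2 length of 1.36 Å and a 90th-percentile C2-H2 length of 1.51 Å.

What do these counts say for the present molecule, and how do they stand against its own saddle point? For the new bond to hydrogen, the class card's estimate of 1.47 Å for C5-H2 at the transition state, made without this reaction, came out 0.06 Å too long. For the carbon-carbon bond, the class card's estimate of 2.61 Å for C5-C9 at the transition state, made without this reaction, came out 0.12 Å too long. For the old bond to hydrogen, the class card's estimate of 1.35 Å for C2-H2 at the transition state, made without this reaction, came out 0.04 Å too short. The optimised saddle point itself has 1.41 Å for C5-H2 and 2.49 Å for C5-C9 and 1.39 Å for C2-H2 at the transition state.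

Distances alone do not tell how far a bond has changed, and a measure has to be named for that: the bond orders are of Wiberg's kind, in the IAO basis, at B3LYP-D3(BJ)/def2-SVP. By that measure, C5-C9 is further along than C2-H2 at the transition state. As for the place along the path, the transition state is central.

Now the energies, and the sceptic asks what kind of energy is meant and from where it is counted. The convention is this: unless something else is named, an energy here is an electronic energy at ωB97M-V/def2-TZVP on geometries from B3LYP-D3(BJ)/def2-SVP in the gas phase, and a barrier is counted from the minimum at the reactant end of the path.

How high do the counted reactions lie? The anchor is a median barrier of the class of 83.9 kcal/mol in electronic energy above the minimum at the reactant end of the path. Beside it stands a median reaction energy of the class of 50.2 kcal/mol in electronic energy.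

What does that yield for this molecule when it is itself kept out of the count? Here the class card's estimate of 83.9 kcal/mol for the barrier in electronic energy above the minimum at the reactant end of the path at ωB97M-V/def2-TZVP//B3LYP-D3(BJ)/def2-SVP in the gas phase, made without this reaction, came out 9.7 kcal/mol too low.

How well does this way of estimating do over the counted reactions? The test gives a mean absolute error of 5.2 kcal/mol for the card's own estimate of the barrier in electronic energy (the median of the other members), each member left out in turn.

What remains is this reaction's own energies. Between the two ends of its path the calculation finds a reaction energy of 50.2 kcal/mol in electronic energy between the minima at the two ends of the path at ωB97M-V/def2-TZVP//B3LYP-D3(BJ)/def2-SVP in the gas phase. The climb to its saddle point comes out as a barrier of 93.6 kcal/mol in electronic energy above the minimum at the reactant end of the path at ωB97M-V/def2-TZVP//B3LYP-D3(BJ)/def2-SVP in the gas phase.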